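`CC(C)C[C@H:1]([CH:7]=[CH2:5])[N+:2](C)(C)[O-:3]`

A: C5-O3 has to form and C1-N2 has to break, both in the same step. C7-C1 rises to a double bond and C5-C7 drops to a single bond.

B: Show me what carries those bonds.

A: The reactant is `CC(C)C[C@H:1]([CH:7]=[CH2:5])[N+:2](C)(C)[O-:3]`. N2 bears two methyl groups, the oxygen O3 and the carbon C1, with a formal positive charge on N2 and a formal negative charge on O3. C1 is a stereocentre that also bears the alkyl chain and C7, and C7 is double-bonded to the terminal carbon C5.

B: And the other side of the arrow?

A: The product is `CC(C)C/[CH:1]=[CH:7]/[CH2:5][O:3][N:2](C)C`. O3 stays on N2 and is now bonded to C5 as well. C1 is a stereocentre no longer, and the formal charges are gone.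

B: Where do the geometries come from?

A: The saddle point and the minima on both sides were optimised at B3LYP-D3(BJ)/def2-SVP in the gas phase. Every other level here is a single point on those geometries.

B: Then three questions. How high is the barrier at that level? What do the other levels give for this saddle point? And how far does each of them stand from the geometry's own level?

A: The level is B3LYP-D3(BJ)/def2-SVP in the gas phase and the energies are given in electronic energy, unless something else is named; a barrier is counted from the reactant at its lowest located minimum. The step from reactant to product has a barrier of 10.1 kcal/mol in electronic energy above the reactant at its lowest located minimum at B3LYP-D3(BJ)/def2-SVP in the gas phase.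

B: Take the level with the same basis set next.

A: There the calculation has a barrier of 9.8 kcal/mol in electronic energy above the reactant at its lowest located minimum at B3LYP/def2-SVP//B3LYP-D3(BJ)/def2-SVP in the gas phase.

B: And the level with the other basis set?

A: Its single points give a barrier of 11.3 kcal/mol in electronic energy above the reactant at its lowest located minimum at B3LYP/6-31G(d)//B3LYP-D3(BJ)/def2-SVP in the gas phase.

B: What about the two sides of the step, taken as separate molecules?

A: The geometry's own level brings a reaction energy in electronic energy between the separate, relaxed molecules of the two sides at B3LYP-D3(BJ)/def2-SVP in the gas phase that comes to -17.1 kcal/mol. Beside it stands a reaction energy in electronic energy between the separate, relaxed molecules of the two sides at B3LYP/def2-SVP//B3LYP-D3(BJ)/def2-SVP in the gas phase that comes to -21.9 kcal/mol. The third level brings a reaction energy in electronic energy between the separate, relaxed molecules of the two sides at B3LYP/6-31G(d)//B3LYP-D3(BJ)/def2-SVP in the gas phase that comes to -21.1 kcal/mol.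

B: Back to the barrier. How far does the level with the same basis set stand from the geometry's own level?

A: Set against B3LYP-D3(BJ)/def2-SVP, B3LYP/def2-SVP//B3LYP-D3(BJ)/def2-SVP moves the barrier, counted from the reactant at its lowest located minimum, by 0.3 kcal/mol, which counts as about the same, both in electronic energy in the gas phase.

B: And the level with the other basis set?

A: Set against B3LYP-D3(BJ)/def2-SVP, B3LYP/6-31G(d)//B3LYP-D3(BJ)/def2-SVP raises the barrier, counted from the reactant at its lowest located minimum, by 1.2 kcal/mol, both in electronic energy in the gas phase (this shift includes the effect of dropping the dispersion correction). Outside that comparison, ωB97M-V/def2-TZVP, which benchmarks usually find more accurate, gives this step a barrier of 20.7 kcal/mol and a reaction energy of -13.5 kcal/mol on the same geometries.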